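What could the forecaster see? Only the drawn structures, the list of bonds that change, and the question. No energy, no length, no bond order from any calculation. I start from the same place.

Partner A is `C=C[C:4]#[N+:8][O-:9]`, which bears C4, N8 and O9, and partner B is `C[C:3](C)=[CH:5]C=O`, which bears C3 and C5. The whole step is `C=C[C:4]#[N+:8][O-:9].C[C:3](C)=[CH:5]C=O>>C=C[C:4]1=[N:8][O:9][C@@H:5](C=O)[C:3]1(C)C`. I read off the drawing. C4 carries a vinyl group. C3 carries two methyl groups. C5 carries the aldehyde group. C4-C3 forms and O9-C5 forms. The product `C=CC1=NO[C@@H](C=O)C1(C)C` contains a ring of five atoms.

Now the reasoning from the structures alone. The forecaster reasoned that the two new bonds would form in one step but unevenly. It thought that the carbon end of partner A interacts more strongly than the oxygen end, so the carbon-carbon bond should run ahead of the carbon-oxygen bond. The forecaster argued that the two methyl groups on C3 would push the incoming C4 away and should stretch that distance. Both new bonds were expected to be still long compared with their final lengths. For the barrier, the forecaster assumed that the methyl groups and the lost conjugation in both partners would add cost. It reasoned that the reactivity of partner A should keep the cost down. The forecaster judged that neither partner would be strongly polarized, so the orbital match should be middling. As to position, the transition state was expected to be central.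

I commit to that picture and turn to the computed saddle point. The reacting atoms form a ring of five atoms there, with the aldehyde carbonyl group s-cis to the reacting C3-C5 double bond. I take the carbon-carbon contact. The optimised structure has C4-C3 at 2.13 Å at the transition state. On this distance, the forecast of 2.25 Å for C4-C3 was 0.12 Å too long, which counts as a hit. Next the carbon-oxygen contact. It comes out as O9-C5 at 2.34 Å. The forecast of 2.38 Å for O9-C5 was 0.04 Å too long, which counts as a hit. For reference, the finished ring shows C4-C3 at 1.53 Å at the product end of the path and O9-C5 at 1.43 Å.

How far have the bonds come? I need a definition: by bond order is meant the Wiberg bond order in the IAO basis, by charge the IAO charge, at B3LYP-D3(BJ)/def2-SVP. With that in hand, C4-C3 has covered 37% of the way to its product bond order at the transition state, and O9-C5 has covered 22% of the way to its product bond order. In the calculation, on average the two forming bonds stand at 29% of their change in bond order. Where that puts the saddle point on the path: the blind forecast that the transition state would be central does not hold: the saddle point is early.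

What does reaching this shape cost each partner? Here I need energies, with one convention: unless something else is named, an energy here is an electronic energy at ωB97M-V/def2-TZVP on geometries from B3LYP-D3(BJ)/def2-SVP in the gas phase, and a barrier is counted from the complex of the two partners. Splitting the climb into its parts, the 21.0 kcal/mol of electronic energy to distort partner A, the 8.4 kcal/mol of electronic energy to distort partner B and the electronic interaction energy of -17.7 kcal/mol between them add up to the barrier of 11.7 kcal/mol in electronic energy above the separated molecules at B3LYP-D3(BJ)/def2-SVP in the gas phase. Between the two partners, the electronic distortion energy of partner B at B3LYP-D3(BJ)/def2-SVP in the gas phase, 8.4 kcal/mol, is smaller than that of partner A, 21.0 kcal/mol.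

Which orbital pairing carries the interaction? As computed, the gap from the HOMO of partner A to the LUMO of partner B at B3LYP-D3(BJ)/def2-SVP, 5.0 eV, and the gap from the HOMO of partner B to the LUMO of partner A at B3LYP-D3(BJ)/def2-SVP, 5.2 eV, are about the same. The fragments show a net charge of 0.00 e on partner A at the transition state.

What lies at the far end? The ring closure comes with a reaction energy of -35.7 kcal/mol in electronic energy between the minima at the two ends of the path at ωB97M-V/def2-TZVP//B3LYP-D3(BJ)/def2-SVP in the gas phase.

Now the height itself, counted from the complex. The answer is a barrier in electronic energy above the complex of the two partners at ωB97M-V/def2-TZVP//B3LYP-D3(BJ)/def2-SVP in the gas phase that comes to 23.8 kcal/mol. Against this number, the blind forecast of 15.5 kcal/mol for the barrier in electronic energy above the complex of the two partners at ωB97M-V/def2-TZVP//B3LYP-D3(BJ)/def2-SVP in the gas phase was 8.3 kcal/mol too low.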